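In `c1cncc([C:10]2=[CH:1][C:5](=[O:8])[C:9](=[O:7])[O:4]2)c1>>c1cncc([C:10]([CH:1]=[C:5]=[O:8])=[O:4])c1.[C-:9]#[O+:7]`, a pyridine ring sits on C10, and the nitrogen of that ring stands two ring bonds from the carbon that holds C10.

The step drawn here, read from left to right, is a loss of carbon monoxide from a furan-2,3-dione to an alpha-oxoketene.

What is the reactant? It is a five-membered ring of C10, C1, C5, C9 and O4, with O4 as its one ring oxygen. C5 carries the carbonyl oxygen O8 and C9 the carbonyl oxygen O7, and C9-C5 joins these two carbonyl carbons. C1 carries one hydrogen and has its double bond to C10.

Which bonds break? Two bonds break, O4-C9 and C9-C5, and both of them end at C9. That carbon leaves with O7 as carbon monoxide, in which C9-O7 rises to a triple bond. As drawn, this small molecule has a formal negative charge on C9 and a formal positive charge on O7.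

What becomes of the open chain? O4-C10 rises to a double bond, C1-C10 drops to a single bond, and C5-C1 rises to a double bond. C10 is then a ketone carbon, bonded to the pyridine ring and to C1. C5 is the ketene carbon, with double bonds to C1 and to O8.

Barriers are told in electronic energy, at B3LYP-D3(BJ)/def2-SVP; every barrier is taken from the reactant at its lowest located minimum; the structures are the gas-phase ones throughout, and a solvent model is laid on them in single-point calculations.

For this step the calculation gives a barrier of 31.2 kcal/mol in a conductor-like polarizable continuum model of acetonitrile and of 32.5 kcal/mol in the SMD (solvation model based on density) continuum model of acetonitrile; that makes a shift of +1.3 kcal/mol.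

Among the steps counted for the class, 368 in all, eight of ten shifts lie from +0.9 kcal/mol to +1.5 kcal/mol, around a median of +1.2 kcal/mol; this step, itself counted, lies within that span.

For a further step that belongs to this class, to get the barrier in the SMD model of acetonitrile, add 1.2 kcal/mol to the one in the conductor-like model of acetonitrile, the margin being 0.3 kcal/mol (so far does the span reach from its median); the margin is as wide as the shift scatters in the class and says nothing of a model's accuracy.

For the step at hand, 31.2 kcal/mol plus 1.2 kcal/mol gives 32.4 kcal/mol; the barrier computed in the SMD model of acetonitrile is 32.5 kcal/mol, a distance of 0.1 kcal/mol, inside the margin; the barrier in the conductor-like model of acetonitrile, left as it is, lies 1.3 kcal/mol from the value computed in the SMD model of acetonitrile.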